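`C[C:5](=[O:9])[C:10](C(F)(F)F)=[C:1]=[O:8].C[CH:4]=[O:2]>>C[C:5]1=[C:10](C(F)(F)F)[C:1](=[O:8])[O:2][C@H:4](C)[O:9]1`

`C[C:5](=[O:9])[C:10](c1ccco1)=[C:1]=[O:8].C[CH:4]=[O:2]>>C[C:5]1=[C:10](c2ccco2)[C:1](=[O:8])[O:2][C@H:4](C)[O:9]1`

Taken from left to right as drawn, each of the two reactions is a [4+2] cycloaddition of an alpha-oxoketene with a carbonyl compound to a 1,3-dioxin-4-one.

The trifluoromethyl member and the 2-furyl member share their left-hand partner, acetaldehyde, whose carbonyl group is made up of C4 and O2. They also share the frame of the alpha-oxoketene on that side: an acetyl carbonyl, C5 double-bonded to O9, stands on C10, and C10 is double-bonded to the ketene carbon C1, which carries O8. On the right-hand side of each reaction stands a single molecule built around a six-membered ring, with O9 and O2 as ring oxygens, both bonded to C4. Two bonds are new there: O9-C4 and C1-O2. C4-O2 drops to a single bond, as do O9-C5 and C10-C1, and C5-C10 rises to a double bond. The one group that is changed stands on C10: a trifluoromethyl group in the trifluoromethyl member, a 2-furyl group in the 2-furyl member. On both sides it sits directly on C10, an atom whose bonds change, and C10 is a ring atom on the right-hand side. The new bond C1-O2 begins one atom further off, at C1, the neighbour of C10.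

Lower means further towards the negative; at 1.0 kcal/mol or less apart, two reaction energies are too close to call; gas phase and electronic energy are common to the four reaction energies; a reaction energy is, for both members, the difference between the separate, relaxed molecules of the two sides, left-hand side subtracted from right-hand side; the four numbers rest on the structures optimised at B3LYP-D3(BJ)/def2-SVP.

At B3LYP-D3(BJ)/def2-SVP the trifluoromethyl member shows a reaction energy of -33.9 kcal/mol, the 2-furyl member one of -36.6 kcal/mol: the 2-furyl member is lower in reaction energy by 2.7 kcal/mol.

At B3LYP-D3(BJ)/def2-TZVP the reaction energy of the trifluoromethyl member is -26.9 kcal/mol and that of the 2-furyl member -28.4 kcal/mol: a difference of 1.5 kcal/mol, and the 2-furyl member lies lower.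

The 2-furyl member's reaction energy less the trifluoromethyl member's equals the energy of an exchange on paper, in which the 2-furyl member's reaction runs forwards and the trifluoromethyl member's backwards.

The step from B3LYP-D3(BJ)/def2-SVP to B3LYP-D3(BJ)/def2-TZVP changes the reaction energy of the trifluoromethyl member by +7.0 kcal/mol and that of the 2-furyl member by +8.2 kcal/mol; the difference between the two changes by 1.2 kcal/mol, from -2.7 kcal/mol to -1.5 kcal/mol.

Within the class (828 counted pairs from 470 reactions), one reaction energy shifts by 7.5 kcal/mol and a pair's difference by 0.5 kcal/mol (median sizes); in eight pairs out of ten the difference changes by 1.0 kcal/mol at most; a lower member is named at B3LYP-D3(BJ)/def2-SVP in 555 pairs; at B3LYP-D3(BJ)/def2-TZVP that member stays lower in 506, gives way in none, and the call is too close in 49; this pair was itself counted for the class.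

If a further pair from the class is to be judged, take the difference as it stands at B3LYP-D3(BJ)/def2-SVP and use that value at B3LYP-D3(BJ)/def2-TZVP: eight pairs out of ten stay within 1.0 kcal/mol; in 506 of the 555 ranked pairs the lower member stays the same; a difference changes by 0.5 kcal/mol in the median, a reaction energy on its own shifts by 7.5 kcal/mol: at least twice as much; the counts compare one setting with the other and give no verdict on either level.

For this pair the rule is off by 1.2 kcal/mol, a miss outside the 1.0 kcal/mol that covers eight pairs in ten; the 2-furyl member stays the lower member, at B3LYP-D3(BJ)/def2-SVP and at B3LYP-D3(BJ)/def2-TZVP.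

How often such an estimate holds was counted on some computed cases of the class; for further cases it may hold less often.

On the same geometries the more reliable ωB97M-V/def2-TZVP gives reaction energies of -32.7 kcal/mol for the trifluoromethyl member and -34.8 kcal/mol for the 2-furyl member.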